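`O=S(N(C)C)(=O)c1c[c:1]([NH:6][C:4](=[O:2])[c:3]2n[nH]nn2)c([OH:5])cc1`

A: The part that moves is C4-N6, the link between a carbonyl carbon and its nitrogen, in this molecule: `O=S(N(C)C)(=O)c1c[c:1]([NH:6][C:4](=[O:2])[c:3]2n[nH]nn2)c([OH:5])cc1`

B: The step is a rotation about the carbon-nitrogen bond in an N-aryl amide.

A: What sits on that link?

B: C4 carries O2 and, through C3, a tetrazole ring, which has a hydrogen on one of its ring nitrogens. N6 carries H6 and, through C1, a benzene ring. On that ring, the carbon beside C1 bears the hydroxyl oxygen O5. The ring carbon opposite the hydroxyl carbon bears a sulfonyl group, whose nitrogen holds two methyl groups.

A: Each end of the link therefore holds two different groups, and both ends of the motion share one drawing. Only the arrangement in space separates them. Where do the numbers for that arrangement come from?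

B: A neural network potential named OrbMol v2 provided both geometries and energies.

A: Then take the open questions in turn. Which group lies beside O2 at each end of the motion?

B: The side of O2 is held by C1 in the form it leaves and by H6 in the form it reaches.

A: How do the torsion angles carry it from one form to the other?

B: The torsion angle O2-C4-N6-H6 reads 67° at the transition state, against about 180° in the form it leaves and about 10° in the form it reaches. In the form it leaves the torsion angle O2-C4-N6-C1 is about 5°, at the saddle point -64°, in the form it reaches about -175°. At the saddle point both groups on N6 lean toward O2, one on each face of the carbonyl plane.

A: Does the nitrogen fold out of its plane on the way?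

B: At the saddle point the total of the bond angles around N6 comes to about 340°; it is 360° in the form it leaves and 360° in the form it reaches.

A: What do the bonds at C4 do?

B: C4-N6 passes from 1.36 Å through 1.44 Å at the saddle point to 1.37 Å. In the form it leaves C4-O2 is 1.21 Å, at the transition state 1.20 Å, in the form it reaches 1.21 Å. C4-C3 runs from 1.50 Å in the form it leaves to 1.48 Å in the transition state and to 1.50 Å in the form it reaches.

A: The hydroxyl group sits beside the nitrogen on the benzene ring. Does H6 come near O5 at any point?

B: In the form it leaves the distance H6···O5 is 3.3 Å, at the saddle point 2.2 Å, in the form it reaches 2.3 Å.

A: Do the two rings stay still while all this happens?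

B: A turn about C1-N6 comes with the motion. A turn about C4-C3 comes with the motion.

A: How much energy does the whole passage take?

B: Gas-phase electronic energy is meant, measured from the first minimum. The path crosses a saddle point 14.7 kcal/mol above the start. One starting conformer underlies the barrier.

A: Where does the path finish?

B: The step ends 1.8 kcal/mol above its start. From that finish, the molecule faces a return barrier of 12.9 kcal/mol.

A: Did the calculation follow both routes over the top?

B: Just one of the two paths over the top was calculated.

A: And what stands behind the energies themselves?

B: The potential was fitted to ωB97M-V/def2-TZVPD.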